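`CC(C)/[CH:3]=[S+:9]/[O-:2].C[C:6]#[CH:5]>>CC(C)[C@@H:3]1[S:9][O:2][CH:5]=[C:6]1C`

`CC(C)/[CH:3]=[S+:9]/[O-:2].c1coc([C:6]#[CH:5])n1>>CC(C)[C@@H:3]1[S:9][O:2][CH:5]=[C:6]1c1ncco1`

Read from left to right, both reactions drawn here are of one class: each is a 1,3-dipolar cycloaddition of a sulfine (a thiocarbonyl oxide) to an alkyne.

The methyl member and the oxazol-2-yl member start from one and the same sulfine, `CC(C)/[CH:3]=[S+:9]/[O-:2]`. In it C3 carries an isopropyl group and a hydrogen and is double-bonded to S9, which bears O2; as drawn, S9 has the formal positive charge and O2 the formal negative charge. The partner in each reaction is a terminal alkyne with a hydrogen on C5. Two bonds form in both reactions: C3-C6 and O2-C5. No bond is drawn as breaking outright. C3-S9 drops to a single bond, and the triple bond C6-C5 becomes a double bond.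

The one group that is changed sits on C6, an atom that gains a bond. In the methyl member it is a methyl group, and the alkyne is propyne, `[CH:5]#[C:6]C`. In the oxazol-2-yl member it is an oxazol-2-yl group, in `[CH:5]#[C:6]c1ncco1`: a five-membered ring of three carbons, one nitrogen and one oxygen, joined to C6 through the carbon between nitrogen and oxygen. The products, `C[C:6]1=[CH:5][O:2][S:9][C@H:3]1C(C)C` and `CC(C)[C@@H:3]1[S:9][O:2][CH:5]=[C:6]1c1ncco1`, are neutral five-membered rings of C3, S9, O2, C5 and C6, with the isopropyl group on C3 and the changed group on C6.

Every barrier below is an electronic energy at B3LYP-D3(BJ)/def2-SVP; no structure is optimised anew in the solvent model: the geometries are the gas-phase ones; both members' barriers are counted from the separated molecules; at 1.0 kcal/mol or less a gap counts as too close to call.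

In the gas phase one finds a barrier of 13.8 kcal/mol for the methyl member and of 6.7 kcal/mol for the oxazol-2-yl member, a gap of 7.1 kcal/mol with the oxazol-2-yl member as the lower.

The barriers in a conductor-like polarizable continuum model of toluene are 15.3 kcal/mol for the methyl member and 9.3 kcal/mol for the oxazol-2-yl member; the oxazol-2-yl member's is the lower by 6.0 kcal/mol.

The barriers move by +1.5 kcal/mol for the methyl member and by +2.6 kcal/mol for the oxazol-2-yl member between the gas phase and the conductor-like model of toluene; taken as the oxazol-2-yl member's barrier less the methyl member's, the gap is -7.1 kcal/mol in the gas phase and -6.0 kcal/mol in the conductor-like model of toluene, a move of 1.1 kcal/mol.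

Among 562 counted pairs that 457 reactions of the class form, the same change of medium moves a barrier by 1.6 kcal/mol in the median and a pair's gap by 0.2 kcal/mol, sizes without sign; eight of ten gaps move by 0.5 kcal/mol or less; 276 of the pairs have a gap that is called in the gas phase: in the conductor-like model of toluene the order is kept in 243 of these, turned round in none and too close to call in 33; the count holds this pair too.

If a further pair of this class is in question, what the gap is in the gas phase serves as the estimate in the conductor-like model of toluene, and 0.5 kcal/mol is what eight of ten keep within; a single barrier is another matter: its median move, 1.6 kcal/mol, is at least twice the gap's, 0.2 kcal/mol; the 0.5 kcal/mol comes from the spread of the gaps' moves and holds nothing of the error of the continuum model.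

With 1.1 kcal/mol, the move of this pair's gap lies beyond the 0.5 kcal/mol that eight of ten keep; the pair's order holds: the oxazol-2-yl member has the lower barrier in the gas phase and in the conductor-like model of toluene.

How often such an estimate holds was counted on some computed cases of the class; for further cases it may hold less often.

Oxidised sulfur needs a larger basis than def2-SVP. Outside that comparison, on the same geometries, the more reliable ωB97M-V/def2-TZVP gives gas-phase barriers of 24.5 kcal/mol for the methyl member and 18.2 kcal/mol for the oxazol-2-yl member.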